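`Clc1ccc([C:4]#[N+:6][S-:8])cc1.C[C:5]#[CH:3]>>C[c:5]1[c:4](-c2ccc(Cl)cc2)[n:6][s:8][cH:3]1`

`Clc1ccc([C:4]#[N+:6][S-:8])cc1.c1coc([C:5]#[CH:3])n1>>Clc1ccc(-[c:4]2[n:6][s:8][cH:3][c:5]2-c2ncco2)cc1`

As drawn, from left to right, either reaction is a 1,3-dipolar cycloaddition of a nitrile sulfide to an alkyne.

The single change sits on the alkyne: the methyl member has a methyl group on C5, and the oxazol-2-yl member has an oxazol-2-yl group there. That group is a five-membered ring of three carbons, one oxygen and one nitrogen, tied to C5 through the carbon that lies between the oxygen and the nitrogen. Everything else in the drawings is shared. The nitrile sulfide in both members has a para-chlorophenyl ring on C4, a triple bond from C4 to N6 and a single bond from N6 to S8, with a formal plus charge on N6 and a formal minus charge on S8. The alkyne in both has a triple bond between C5 and C3, and C3 is the terminal carbon, carrying one hydrogen. Two bonds form: C4-C5 joins the nitrile carbon to the substituted alkyne carbon, and S8-C3 joins the sulfur to the terminal alkyne carbon. Neither reaction breaks a bond outright. The changed group stands directly on a reacting atom, C5, one end of the new bond to C4. The products are isothiazoles, with a five-membered ring of S8, N6, C4, C5 and C3. C4 bears the para-chlorophenyl ring, C3 keeps its hydrogen, and C5 bears the methyl group in the methyl member's product and the oxazol-2-yl group in the oxazol-2-yl member's product.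

The energies in both media rest on the geometries optimised in the gas phase; a gap is called only where it is larger than 1.0 kcal/mol; the kind of energy and the level stay the same throughout: electronic energy, at B3LYP-D3(BJ)/def2-SVP; both members' barriers are counted from the separated molecules.

The methyl member's barrier stands at 9.9 kcal/mol and the oxazol-2-yl member's at 4.0 kcal/mol in the gas phase: the oxazol-2-yl member has the lower barrier, by 5.9 kcal/mol.

The methyl member comes to a barrier of 12.3 kcal/mol in a conductor-like polarizable continuum model of acetonitrile, the oxazol-2-yl member to one of 7.0 kcal/mol: the oxazol-2-yl member has the lower barrier, by 5.3 kcal/mol.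

The barriers move by +2.4 kcal/mol for the methyl member and by +3.0 kcal/mol for the oxazol-2-yl member between the gas phase and the conductor-like model of acetonitrile; the oxazol-2-yl member's barrier less the methyl member's makes a gap of -5.9 kcal/mol before the change and of -5.3 kcal/mol after, a move of 0.6 kcal/mol.

Taking the counted pairs of the class together, 312 pairs of 247 reactions, a gap moves by 0.2 kcal/mol in the median where a barrier moves by 2.4 kcal/mol (sizes alone), and by 0.6 kcal/mol or less in eight pairs of ten; 99 of the pairs have a gap that is called in the gas phase: in the conductor-like model of acetonitrile the order is kept in 75 of these, turned round in none and too close to call in 24; the count takes in this pair too.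

With a further pair of the class in view, take the gap in the gas phase as the estimate of the gap in the conductor-like model of acetonitrile, usually to within 0.6 kcal/mol; the barriers themselves move at least twice as far: 2.4 kcal/mol in the median against 0.2 kcal/mol; what is counted is what the change of medium does to a pair's gap, not the error of the continuum model.

This pair's own move of the gap, 0.6 kcal/mol, lies within the 0.6 kcal/mol that covers eight cases of ten; the pair's order holds: the oxazol-2-yl member has the lower barrier in the gas phase and in the conductor-like model of acetonitrile.

How often such an estimate holds was counted on some computed cases of the class; for further cases it may hold less often.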